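`CCC(=O)[C:3]1=[CH:4][O:8][C:7]1(C)C>>CCC(=O)[C:3]([CH:4]=[O:8])=[C:7](C)C`

`C[C:7]1(C)[O:8][CH:4]=[C:3]1c1ccc(C#N)cc1>>C[C:7](C)=[C:3](c1ccc(C#N)cc1)[CH:4]=[O:8]`

Taken from left to right as drawn, the one reaction is a four-electron ring opening of a 2H-oxete and so is the other.

Both reactions share one four-membered ring built from C3, C4, O8 and C7, with two methyl groups on C7 and a single hydrogen on C4. This ring, with a double bond between C3 and C4, stands on the left-hand side of the propanoyl member and of the 4-cyanophenyl member. On the right-hand side of each stands an open-chain aldehyde: C4 is the aldehyde carbon, attached to C3, and C3 is doubly bonded to C7. The four-membered ring is gone. The changes are the same in both members: O8-C7 breaks, O8-C4 rises to a double bond, C3-C7 rises to a double bond, and C4-C3 drops to a single bond. The one group changed is the group on C3: a propanoyl group in the propanoyl member, a 4-cyanophenyl group in the 4-cyanophenyl member. On both sides of each reaction it sits directly on C3, an atom whose bonds change. The carbonyl carbon of the propanoyl group is the atom bonded to C3. In the 4-cyanophenyl group a benzene ring carbon is bonded to C3, and the cyano group stands further off, at the opposite ring position.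

The four numbers rest on the structures optimised at B3LYP-D3(BJ)/def2-SVP; one definition serves both members: right-hand side less left-hand side, taken between the reactant and the product, each at its lowest located minimum; only the level changes; the reaction energies stay electronic and in the gas phase; two reaction energies within 1.0 kcal/mol of each other are too close to call; otherwise the more negative one is named as the lower.

At B3LYP/def2-SVP, -15.0 kcal/mol is computed as the reaction energy of the propanoyl member, -16.7 kcal/mol as that of the 4-cyanophenyl member; the 4-cyanophenyl member's reaction energy is the lower of the two, by 1.7 kcal/mol.

The propanoyl member has a reaction energy of -16.0 kcal/mol at B3LYP-D3(BJ)/def2-SVP, the 4-cyanophenyl member one of -17.8 kcal/mol: the 4-cyanophenyl member is lower in reaction energy by 1.8 kcal/mol.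

The difference, the 4-cyanophenyl member's reaction energy less the propanoyl member's, is what a formal exchange would cost or give: the 4-cyanophenyl member's reaction forwards together with the propanoyl member's backwards.

The shifts from B3LYP/def2-SVP to B3LYP-D3(BJ)/def2-SVP are -1.0 kcal/mol (the propanoyl member) and -1.1 kcal/mol (the 4-cyanophenyl member); the difference was -1.7 kcal/mol and becomes -1.8 kcal/mol: a change of 0.1 kcal/mol.

From 264 reactions of this class 368 pairs were formed and counted: a reaction energy shifts by 0.6 kcal/mol in the median, a difference by 0.3 kcal/mol (sizes only); eight in ten differences change by 0.6 kcal/mol at most; for the 310 pairs that can be ranked at B3LYP/def2-SVP, the ranking at B3LYP-D3(BJ)/def2-SVP is the same in 297, reversed in none and too close to call in 13; that count includes this pair.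

In the case of one more pair from this class, the difference at B3LYP/def2-SVP serves as the estimate at B3LYP-D3(BJ)/def2-SVP, to within 0.6 kcal/mol eight times out of ten; the ranking is kept in 297 of 310 ranked pairs; single reaction energies are shifted at least twice as much, 0.6 kcal/mol against 0.3 kcal/mol in the median; agreement between the two settings is counted; the accuracy of either level is a separate matter.

In this pair the difference changes by 0.1 kcal/mol, within the rule's 0.6 kcal/mol; the ranking is the same both times: the 4-cyanophenyl member lies lower at B3LYP/def2-SVP and at B3LYP-D3(BJ)/def2-SVP.

How often such an estimate holds was counted on some computed cases of the class; for further cases it may hold less often.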